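Which bonds have to be made and broken between the named atoms of `C1C[CH2:9][O:7][CH:2]=N1>>C(C[CH:9]=[O:7])N=[CH2:2]`? A class here gathers steps in which the same bonds change; in this step a carbon-hydrogen bond forms, a carbon-hydrogen bond breaks, a carbon-oxygen bond breaks and a carbon-oxygen single bond becomes a double bond; its fellow members are steps that start from one molecule, from two public data sets, recomputed here. For the class it counts which bonds change and which of them share an atom, nothing else in the molecule; no member has more than 9 non-hydrogen atoms.

C2-H9 forms, C9-H9 breaks, O7-C2 breaks, and C9-O7 rises to a double bond. One molecule goes in and one comes out, made of the same atoms, and none of them carries a formal charge as drawn. The reactant, `[CH:2]1=NCC[CH2:9][O:7]1`, is a six-membered ring of four carbons, one oxygen and one nitrogen. C2 is the ring carbon between oxygen and nitrogen: it bears one hydrogen, a single bond to O7 and a double bond to the ring nitrogen. C9 is the methylene group on the other side of O7, bearing H9 and one further hydrogen. Two further methylene groups link C9 to the ring nitrogen. C2 and C9 are both bonded to O7, so H9 passes between two carbons one atom apart. At the saddle point the reacting atoms C2, O7, C9 and H9 form a ring of four atoms. The product, `[CH2:2]=NCC[CH:9]=[O:7]`, is an open chain: an aldehyde at one end, where C9 bears one hydrogen and a double bond to O7, and a methylene imine at the other, where C2 bears two hydrogens, the former H9 among them.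

Barriers from the minimum at the reactant end of the path, in electronic energy, in the gas phase, on geometries optimised at B3LYP-D3(BJ)/def2-SVP. The barrier of this step: 85.9 kcal/mol at B3LYP-D3(BJ)/def2-SVP; 86.4 kcal/mol at ωB97M-V/def2-TZVP; the move, +0.5 kcal/mol. The 64 steps of its class computed alike show +2.5 kcal/mol in the median for that change, eight of ten between +1.3 kcal/mol and +4.9 kcal/mol: this step lies under the lower end of that span. The barrier at ωB97M-V/def2-TZVP of a next step computed alike is estimated by its barrier at B3LYP-D3(BJ)/def2-SVP with the class's median added, give or take 2.4 kcal/mol: the sum lay that near in eight of ten or more of the steps counted. 0.5 kcal/mol is this step's miss with nothing added, 2.0 kcal/mol its miss with the median added (85.9 kcal/mol gives 88.4 kcal/mol, against 86.4 kcal/mol at ωB97M-V/def2-TZVP); the second is within the allowance; here the barrier at B3LYP-D3(BJ)/def2-SVP taken as it is lies nearer than the sum; the allowance is the longer of the span's two sides from the median, so a step beyond the end nearer the median can still lie within the allowance. This step is itself among the 64 steps counted.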